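First sight: `C[N+:4](C)(C)[N-:1][C:5](=[O:7])[c:2]1cccnc1>>C[N:4](C)C.c1cnc[c:2]([N:1]=[C:5]=[O:7])c1`. The step drawn here, read from left to right, is a Curtius-type rearrangement of an N-acyl aminimide, the carbon group passing from the acyl carbon to nitrogen as the tertiary amine leaves. The forecaster thought that the tertiary amine on N4 would leave as an excellent neutral group. I check that against the drawing. N1 carries the negative charge. N4 carries the positive charge and three methyl groups. C5 is the carbonyl carbon, bonded to O7 and to C2 of the pyridine ring. C2-N1 forms. C2-C5 and N1-N4 break.

Now I follow the forecaster step by step. It reasoned that a free nitrene at N1 would be very high in energy. It expected C2 to slide from C5 to N1 in the same step. The forecaster judged that this pyridyl ring would migrate with some reluctance, since it is electron-poor. It expected the acyl conjugation at N1 to add a little to the barrier. From these two thoughts came its estimate of the height.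

Then the geometry. The forecaster pictured C2 bridging between C5 and N1 at the saddle point. It expected C2-C5 to be substantially stretched, with the ring still short of its new place. N1-N4 should be past a normal single bond and still unbroken. The amine should leave ahead of the ring, with the geometry roughly midway. The forecaster concluded that the transition state would be central.

I turn to the calculation. The level is B3LYP-D3(BJ)/def2-TZVP//B3LYP-D3(BJ)/def2-SVP in the gas phase and the energies are given in electronic energy, unless something else is named; a barrier is counted from the reactant at its lowest located minimum. Where does the step end? The two sides are separated by a reaction energy in electronic energy between the separate, relaxed molecules of the two sides at B3LYP-D3(BJ)/def2-TZVP//B3LYP-D3(BJ)/def2-SVP in the gas phase that comes to -19.2 kcal/mol. How high is the pass? The calculation gives a barrier in electronic energy above the reactant at its lowest located minimum at B3LYP-D3(BJ)/def2-TZVP//B3LYP-D3(BJ)/def2-SVP in the gas phase that comes to 33.1 kcal/mol. The blind forecast of 30.0 kcal/mol for the barrier in electronic energy above the reactant at its lowest located minimum at B3LYP-D3(BJ)/def2-TZVP//B3LYP-D3(BJ)/def2-SVP in the gas phase came out 3.1 kcal/mol too low.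

I commit to the saddle point next. The optimised structure has a single imaginary frequency of 549i cm-1. Now the carbon-carbon bond. The path opens with C2-C5 at 1.51 Å at the reactant end of the path and reaches C2-C5 at 1.65 Å at the transition state. The forecast of 1.85 Å for C2-C5 came out 0.20 Å too long.

On to the link to the amine. I read N1-N4 at 1.46 Å at the reactant end of the path, then N1-N4 at 2.18 Å at the transition state. The forecast of 2.05 Å for N1-N4 came out 0.13 Å too short, which counts as a hit.

The third bond remains. Here I find C2-N1 at 1.88 Å, then C2-N1 at 1.39 Å at the product end of the path.

What moves in the imaginary mode? Of the stretching of the three forming and breaking bonds in the imaginary mode, N1-N4 makes up 47%. For the new bond, of the stretching of the three forming and breaking bonds in the imaginary mode, C2-N1 makes up 43%. The carbon-carbon bond comes last: of the stretching of the three forming and breaking bonds in the imaginary mode, C2-C5 makes up 10%.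

Now I need a yardstick for bonding. By bond order is meant the Wiberg bond order in the IAO basis, by charge the IAO charge, at B3LYP-D3(BJ)/def2-SVP. At the migrating carbon I read C2-N1 with a bond order of 0.39 at the transition state and C2-C5 with a bond order of 0.60. The amine link has N1-N4 with a bond order of 0.26. Around C5 stand C5-N1 with a bond order of 1.63 and C5-O7 with a bond order of 1.66.

One atom next. N4 carries 0.17 e on N4 at the reactant end of the path, then -0.11 e on N4 at the transition state.

How far has each bond come? C2-N1 stands at 36% of its change in bond order. C2-C5 stands at 39% of its change in bond order. N1-N4 stands at 73% of its change in bond order. And the sequence? Along the path N1-N4 changes before C2-N1, and along the path N1-N4 changes before C2-C5. Along the path the bonds change in one stage. The three forming and breaking bonds have made 49% of their change in bond order on average at the transition state. The blind forecast that the transition state would be central holds: the transition state is central.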